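Bonds to make and break in `Br[C:4]#[N+:8][O-:7].CO[C:5]1=[CH:6]CCCC1>>CO[C@:5]12CCCC[C@H:6]1[C:4](Br)=[N:8][O:7]2`: C4-C6 and O7-C5 have to form, C4-N8 drops from a triple to a double bond, C6-C5 drops to a single bond, and no bond breaks outright.

The step drawn here, read from left to right, is a 1,3-dipolar cycloaddition of a nitrile oxide to an alkene.

The nitrile oxide is a chain of three atoms, C4, N8 and O7, with a bromine on C4. C4 is triple-bonded to N8, N8 carries the formal plus charge, and O7 carries the formal minus charge and is singly bonded to N8. The two ends of the chain, C4 and O7, are the atoms that take up the new bonds.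

The other partner is a cyclohexene, a ring of six carbons. C5 and C6 are its two alkene carbons. C5 bears a methoxy group and has no hydrogen, while C6 bears one hydrogen. The remaining four ring atoms are methylene groups, and none of them takes part in any bond change.

Note the pairing as drawn: C4 bonds to C6, the alkene carbon with the hydrogen, and O7 bonds to C5, the alkene carbon with the methoxy group.

The product holds a new ring through C5, C6, C4, N8 and O7, fused to the carbocycle along C6-C5. C5 is now a quaternary carbon bearing the methoxy group and O7, C6 bears C4 and its hydrogen, C4 keeps its bromine, and the formal charges on N8 and O7 are gone. Both C5 and C6 are drawn as stereocentres.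

The geometries come from B3LYP-D3(BJ)/def2-SVP; the barriers, electronic energies in the gas phase, count from the separated molecules.

Between B3LYP/def2-SVP and B3LYP-D3(BJ)/def2-SVP this step's barrier moves by -7.8 kcal/mol: from 18.6 kcal/mol to 10.8 kcal/mol.

The class's own record, 1,453 steps computed alike: a median move of -7.7 kcal/mol, eight of ten from -9.1 kcal/mol to -6.3 kcal/mol: this step lies inside that span.

Add the class's median to a barrier at B3LYP/def2-SVP: in eight of ten or more of these steps the sum lay within 1.4 kcal/mol of the barrier at B3LYP-D3(BJ)/def2-SVP; on a next step of the class allow for as much.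

Held against this step: the sum, 10.9 kcal/mol, lies 0.1 kcal/mol from the barrier at B3LYP-D3(BJ)/def2-SVP, 10.8 kcal/mol: inside the allowance.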